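What sits at the reacting atoms of `[CH:3]#[N+:1][NH-:4].C[C:9](C1CC1)=[CH2:5]>>C[C@:9]1(C2CC2)[CH:3]=[N:1][NH:4][CH2:5]1`? In the nitrile imine `[CH:3]#[N+:1][NH-:4]`, C3 is the terminal carbon and carries one hydrogen, N1 stands between C3 and N4 with the formal positive charge, and N4 carries one hydrogen and the formal negative charge. In the alkene `[CH2:5]=[C:9](C)C1CC1`, C5 is a methylene end, and C9 carries a methyl group and a cyclopropyl group.

As drawn, from left to right, this step is a 1,3-dipolar cycloaddition of a nitrile imine to an alkene.

Which bonds are new on the product side? C3-C9 forms, and N4-C5 forms: two new bonds between the two molecules.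

What is gone? No bond breaks as drawn. C9-C5 drops to a single bond, and C3-N1, triple in the nitrile imine, is double in the product. The formal charges on N1 and N4 are gone.

What is the product? `C[C@:9]1(C2CC2)[CH:3]=[N:1][NH:4][CH2:5]1` holds a ring of five atoms in the order C9, C3, N1, N4, C5, with the methyl group and the cyclopropyl group both on C9, which is drawn as a stereocentre.

Both levels are run on one set of geometries, from B3LYP-D3(BJ)/def2-SVP; all energies are electronic energies in the gas phase; reaction energies are differences between the separate, relaxed molecules of the two sides.

This step's reaction energy reads -60.4 kcal/mol at B3LYP-D3(BJ)/def2-SVP and -54.0 kcal/mol at B3LYP-D3(BJ)/def2-TZVP; the shift is +6.4 kcal/mol.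

Among the 323 steps counted for this class, the shift has its median at +6.8 kcal/mol; +5.8 kcal/mol to +9.1 kcal/mol holds eight of ten; among those counted, this step lies inside that span.

On a further step of the class, add 6.8 kcal/mol to the value at B3LYP-D3(BJ)/def2-SVP, and the result estimates its reaction energy at B3LYP-D3(BJ)/def2-TZVP, allowing 2.3 kcal/mol, as far as that span reaches from the median; that margin is on the change of level alone.

On this step: -60.4 kcal/mol plus 6.8 kcal/mol gives -53.6 kcal/mol; the calculation at B3LYP-D3(BJ)/def2-TZVP has -54.0 kcal/mol; 0.4 kcal/mol apart, inside the margin. B3LYP-D3(BJ)/def2-TZVP puts this step's reaction energy too high: on the same geometries ωB97M-V/def2-TZVP gives -65.8 kcal/mol.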